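What does swapping the methoxy group for an ethyl group do to this cycloaddition?

Let us start with the drawing, which gives the methoxy member: `COC(=O)[N-:9][N+:7](C)=[CH2:8].c1coc([C:1]#[CH:5])n1>>COC(=O)[N:9]1[N:7](C)[CH2:8][C:1](c2ncco2)=[CH:5]1`. On one side, N9 carries a carbonyl group and a formal negative charge. Its neighbour N7 carries a methyl group and a formal positive charge, and it is double-bonded to C8, a methylene end. On the other side stands the alkyne, with an oxazole ring on C1 and a hydrogen on the terminal carbon C5. The new bonds are C8-C1 and N9-C5, while C8-N7 drops to a single bond and C1-C5 drops from a triple to a double bond. The ethyl member is drawn like this: `CCC(=O)[N-:9][N+:7](C)=[CH2:8].c1coc([C:1]#[CH:5])n1>>CCC(=O)[N:9]1[N:7](C)[CH2:8][C:1](c2ncco2)=[CH:5]1`. The one change sits on the carbonyl carbon, which is next to N9. The varied group is therefore further off and stands on no atom that gains a bond.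

From the structures one would expect the oxygen of the methoxy group to feed electron density into its carbonyl. That carbonyl should then pull less density out of N9 than the carbonyl beside the ethyl group would. The forecaster reasoned that N9 of the methoxy member would be more nucleophilic and that its occupied orbital would lie higher. This should strengthen the interaction with the alkyne, which the oxazole ring was thought to make mildly electron-poor. The forecaster reasoned as well that the ethyl member's partner would start out more stabilised and would need more energy to distort into the bent shape of the cycloaddition. Both effects should point the same way, and the forecaster expected the methoxy member to have the lower barrier. The forecaster judged that the effect would weaken through the carbonyl, and it guessed a definite size for the gap.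

Energies are given in electronic energy at ωB97M-V/def2-TZVP//B3LYP-D3(BJ)/def2-SVP in the gas phase and a barrier is counted from the separated molecules, unless something else is named. As to the two barriers, the blind forecast that the methoxy member would have the lower barrier holds: the barrier in electronic energy above the separated molecules at ωB97M-V/def2-TZVP//B3LYP-D3(BJ)/def2-SVP in the gas phase for the methoxy member, 3.8 kcal/mol, is lower than that for the ethyl member, 5.4 kcal/mol. The blind forecast of 1.2 kcal/mol for the gap by which the methoxy member would lie below the other, both barriers taken in electronic energy above the separated molecules at ωB97M-V/def2-TZVP//B3LYP-D3(BJ)/def2-SVP in the gas phase, came out 0.4 kcal/mol too small, which counts as a hit. Set side by side, the barrier in electronic energy above the separated molecules at ωB97M-V/def2-TZVP//B3LYP-D3(BJ)/def2-SVP in the gas phase of the ethyl member lies 1.6 kcal/mol above that of the methoxy member.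

Now we can look at the two transition states. For what comes next, the charges are IAO charges and the bond orders are of Wiberg's kind, in the IAO basis, at B3LYP-D3(BJ)/def2-SVP. The transition state is early in both members. N9 carries the carbonyl group. The bond to ask about next is N9-C5, and then C8-C1 at the methylene end. The two members are about the same in the mean share of their change in bond order that the two forming bonds have made, the charge on C8, the charge on N9, the charge on C1, the charge on C5 and the synchronicity, all at the transition state.

Where does the step end? In the calculation, the reaction energy in electronic energy between the separate, relaxed molecules of the two sides at ωB97M-V/def2-TZVP//B3LYP-D3(BJ)/def2-SVP in the gas phase for the methoxy member, -70.1 kcal/mol, and that for the ethyl member, -70.8 kcal/mol, are about the same. For comparison, the barrier in electronic energy above the separated molecules at B3LYP-D3(BJ)/def2-SVP in the gas phase for the methoxy member, 0.2 kcal/mol, is lower than that for the ethyl member, 1.8 kcal/mol.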